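`F/[CH:9]=[CH:4]/[CH:3]=[CH2:7].O=C/[CH:2]=[CH:5]/Cl`

The reacting atoms form a ring of six atoms. C7, C3, C4 and C9 come from `F/[CH:9]=[CH:4]/[CH:3]=[CH2:7]`. C2 and C5 come from `O=C/[CH:2]=[CH:5]/Cl`. I place the groups. C9 carries the fluorine and C7 is the methylene end. C2 carries the aldehyde group and C5 carries the chlorine. Two new carbon-carbon bonds must form, one at each end of the diene. I can pair the ends in two ways. In the ortho pairing, C7-C5 and C9-C2 form, as in `F/[CH:9]=[CH:4]/[CH:3]=[CH2:7].O=C/[CH:2]=[CH:5]/Cl>>O=C[C@H:2]1[C@H:9](F)[CH:4]=[CH:3][CH2:7][C@@H:5]1Cl`. In the meta pairing, C7-C2 and C9-C5 form, as in `F/[CH:9]=[CH:4]/[CH:3]=[CH2:7].O=C/[CH:2]=[CH:5]/Cl>>O=C[C@H:2]1[CH2:7][CH:3]=[CH:4][C@@H:9](F)[C@@H:5]1Cl`. Whichever pairing I take, C3-C4 rises to a double bond, and C7-C3, C4-C9 and C2-C5 each drop to a single bond.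

Each pairing then goes by two names, exo and endo, and that gives me four paths. Exo ortho ends at `O=C[C@H]1[C@H](F)C=CC[C@@H]1Cl`. Endo ortho ends at `O=C[C@H]1[C@@H](F)C=CC[C@@H]1Cl`. Endo meta ends at `O=C[C@H]1CC=C[C@@H](F)[C@@H]1Cl`. Exo meta ends at `O=C[C@@H]1CC=C[C@@H](F)[C@H]1Cl`.

Three things are open. How far have the new bonds come at each transition state? How high is each barrier? Within one path, do the two new bonds move evenly? I take them one at a time.

I need a scale for bond change. The bond orders are of Wiberg's kind, in the IAO basis and the charges are IAO charges, at B3LYP-D3(BJ)/def2-SVP. Exo ortho is my starting point: the two forming bonds have made 34% of their change in bond order on average at the transition state of the exo ortho path. I stay with the ortho pairing and move to endo ortho. The two forming bonds have made 33% of their change in bond order on average at the transition state of the endo ortho path. I cross to the meta pairing and take endo meta. The two forming bonds have made 35% of their change in bond order on average at the transition state of the endo meta path. Then exo meta. The two forming bonds have made 35% of their change in bond order on average at the transition state of the exo meta path. Where do these saddle points stand on the path? The transition state is early in all four paths.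

Now the heights. Barriers are counted from the separated molecules; unless something else is named they are given in electronic energy, in the gas phase, at ωB97M-V/def2-TZVP//B3LYP-D3(BJ)/def2-SVP. Exo ortho has a barrier of 18.1 kcal/mol in electronic energy above the separated molecules at ωB97M-V/def2-TZVP//B3LYP-D3(BJ)/def2-SVP in the gas phase on the exo ortho path. Behind that barrier stands a reaction energy on the exo ortho path of -46.5 kcal/mol in electronic energy between the separate, relaxed molecules of the two sides at ωB97M-V/def2-TZVP//B3LYP-D3(BJ)/def2-SVP in the gas phase. Endo ortho has a barrier of 17.2 kcal/mol in electronic energy above the separated molecules at ωB97M-V/def2-TZVP//B3LYP-D3(BJ)/def2-SVP in the gas phase on the endo ortho path. Its product side comes with a reaction energy on the endo ortho path of -47.1 kcal/mol in electronic energy between the separate, relaxed molecules of the two sides at ωB97M-V/def2-TZVP//B3LYP-D3(BJ)/def2-SVP in the gas phase. Endo meta shows a barrier of 18.0 kcal/mol in electronic energy above the separated molecules at ωB97M-V/def2-TZVP//B3LYP-D3(BJ)/def2-SVP in the gas phase on the endo meta path. Across that step I get a reaction energy on the endo meta path of -46.8 kcal/mol in electronic energy between the separate, relaxed molecules of the two sides at ωB97M-V/def2-TZVP//B3LYP-D3(BJ)/def2-SVP in the gas phase. Exo meta comes to a barrier of 18.5 kcal/mol in electronic energy above the separated molecules at ωB97M-V/def2-TZVP//B3LYP-D3(BJ)/def2-SVP in the gas phase on the exo meta path. Its product side comes with a reaction energy on the exo meta path of -45.8 kcal/mol in electronic energy between the separate, relaxed molecules of the two sides at ωB97M-V/def2-TZVP//B3LYP-D3(BJ)/def2-SVP in the gas phase.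

I set the paths side by side. Across the four I read a range of 1.3 kcal/mol between the lowest and the highest value of the barrier in electronic energy above the separated molecules at ωB97M-V/def2-TZVP//B3LYP-D3(BJ)/def2-SVP in the gas phase in the series. Which pairs do I hold against each other? I start with endo ortho against endo meta. The barrier in electronic energy above the separated molecules at ωB97M-V/def2-TZVP//B3LYP-D3(BJ)/def2-SVP in the gas phase of the endo meta path and that of the endo ortho path lie 0.8 kcal/mol apart, which counts as about the same. The endo ortho path and the endo meta path lie too close to name a winner. Then exo against endo within the ortho pairing. The barrier in electronic energy above the separated molecules at ωB97M-V/def2-TZVP//B3LYP-D3(BJ)/def2-SVP in the gas phase of the endo ortho path and that of the exo ortho path lie 0.9 kcal/mol apart, which counts as about the same. Next, exo ortho against exo meta. The barrier in electronic energy above the separated molecules at ωB97M-V/def2-TZVP//B3LYP-D3(BJ)/def2-SVP in the gas phase on the exo ortho path, 18.1 kcal/mol, and that on the exo meta path, 18.5 kcal/mol, are about the same. Then endo ortho against exo meta. The barrier in electronic energy above the separated molecules at ωB97M-V/def2-TZVP//B3LYP-D3(BJ)/def2-SVP in the gas phase on the endo ortho path, 17.2 kcal/mol, is lower than that on the exo meta path, 18.5 kcal/mol.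

What sets the transition states apart? How evenly do the new bonds share the change in each path? In rising order of the synchronicity at the transition state: the endo ortho path, 0.65, and the exo ortho path, 0.68, about the same; the endo meta path, 0.82, and the exo meta path, 0.82, about the same. I go inside the ortho pairing. Which new bond has come further there? At the transition state of the exo ortho path, C9-C2 is less advanced than C7-C5. At the transition state of the endo ortho path, C7-C5 is further along than C9-C2.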